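`CCC/[C:7](C)=[S+:3]/[O-:1].FC(F)C[C:5]#[CH:4]`

The ring in which the bonds change has five atoms at the saddle point, C7, S3, O1, C4 and C5, and the reaction that closes it is `CCC/[C:7](C)=[S+:3]/[O-:1].FC(F)C[C:5]#[CH:4]>>CCC[C@:7]1(C)[S:3][O:1][CH:4]=[C:5]1CC(F)F`. The step drawn here, read from left to right, is a 1,3-dipolar cycloaddition of a sulfine (a thiocarbonyl oxide) to an alkyne. This sulfine has two forms, and this step starts from the one with the larger group on carbon across from the oxygen; its barrier and reaction energy count from that form alone.

Start with what the drawing alone can tell. C7 carries the propyl and the methyl group and is double-bonded to S3, which holds O1. C4 is the alkyne carbon with the hydrogen, and C5 carries the difluoroethyl group. Two bonds form, C7-C5 and O1-C4. C7-S3 drops to a single bond, and C5-C4 is drawn triple on the left and double on the right. Nothing in the drawing tells what all this costs. How high does the saddle point stand over the two molecules, and where do the two sides lie relative to each other?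

The saddle point and the minima on both sides were optimised at B3LYP-D3(BJ)/def2-SVP, and each other level below is a single point on those geometries. What follows is electronic energy at B3LYP-D3(BJ)/def2-SVP in the gas phase, with each barrier counted from the separated molecules, wherever nothing else is named. The calculation gives a barrier that comes to 15.8 kcal/mol above the separated molecules, in electronic energy at B3LYP-D3(BJ)/def2-SVP in the gas phase, alongside a reaction energy of -59.3 kcal/mol between the separate, relaxed molecules of the two sides, in electronic energy at B3LYP-D3(BJ)/def2-SVP in the gas phase.

How much of that rests on the basis set? Holding the functional and exchanging the basis set alone, these structures yield a barrier that comes to 23.9 kcal/mol above the separated molecules, in electronic energy at B3LYP-D3(BJ)/def2-TZVP//B3LYP-D3(BJ)/def2-SVP in the gas phase, alongside a reaction energy of -39.9 kcal/mol between the separate, relaxed molecules of the two sides, in electronic energy at B3LYP-D3(BJ)/def2-TZVP//B3LYP-D3(BJ)/def2-SVP in the gas phase. From B3LYP-D3(BJ)/def2-SVP to B3LYP-D3(BJ)/def2-TZVP//B3LYP-D3(BJ)/def2-SVP the barrier, counted from the separated molecules, rises by 8.1 kcal/mol; both barriers are in electronic energy in the gas phase.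

And a level that differs in functional and basis set at once? Here the step has a barrier that comes to 18.6 kcal/mol above the separated molecules, in electronic energy at M06-2X/6-31G(d)//B3LYP-D3(BJ)/def2-SVP in the gas phase, and with it a reaction energy of -63.5 kcal/mol between the separate, relaxed molecules of the two sides, in electronic energy at M06-2X/6-31G(d)//B3LYP-D3(BJ)/def2-SVP in the gas phase. From B3LYP-D3(BJ)/def2-SVP to M06-2X/6-31G(d)//B3LYP-D3(BJ)/def2-SVP the barrier, counted from the separated molecules, rises by 2.8 kcal/mol; both barriers are in electronic energy in the gas phase.

What if only the basis set of that level is exchanged? Then the step shows a barrier that comes to 26.4 kcal/mol above the separated molecules, in electronic energy at M06-2X/def2-TZVP//B3LYP-D3(BJ)/def2-SVP in the gas phase, and with it a reaction energy of -46.1 kcal/mol between the separate, relaxed molecules of the two sides, in electronic energy at M06-2X/def2-TZVP//B3LYP-D3(BJ)/def2-SVP in the gas phase. From B3LYP-D3(BJ)/def2-SVP to M06-2X/def2-TZVP//B3LYP-D3(BJ)/def2-SVP the barrier, counted from the separated molecules, rises by 10.6 kcal/mol; both barriers are in electronic energy in the gas phase.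

Two functionals remain, each with the basis set of the level just read. What does the first of them say of the same saddle point? It assigns the step a barrier that comes to 25.6 kcal/mol above the separated molecules, in electronic energy at ωB97M-V/def2-TZVP//B3LYP-D3(BJ)/def2-SVP in the gas phase, and with it a reaction energy of -47.2 kcal/mol between the separate, relaxed molecules of the two sides, in electronic energy at ωB97M-V/def2-TZVP//B3LYP-D3(BJ)/def2-SVP in the gas phase. From B3LYP-D3(BJ)/def2-SVP to ωB97M-V/def2-TZVP//B3LYP-D3(BJ)/def2-SVP the barrier, counted from the separated molecules, rises by 9.8 kcal/mol; both barriers are in electronic energy in the gas phase.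

And the second? The step then carries a barrier that comes to 28.4 kcal/mol above the separated molecules, in electronic energy at ωB97X-D/def2-TZVP//B3LYP-D3(BJ)/def2-SVP in the gas phase, and with it a reaction energy of -44.8 kcal/mol between the separate, relaxed molecules of the two sides, in electronic energy at ωB97X-D/def2-TZVP//B3LYP-D3(BJ)/def2-SVP in the gas phase. From B3LYP-D3(BJ)/def2-SVP to ωB97X-D/def2-TZVP//B3LYP-D3(BJ)/def2-SVP the barrier, counted from the separated molecules, rises by 12.6 kcal/mol; both barriers are in electronic energy in the gas phase.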